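Take the two molecules as drawn, and look at what sits on the atoms that react. On the left stands `[CH:2]#[N+:9][CH2-:5]`. C2 carries one hydrogen and a triple bond to N9, N9 holds the formal positive charge, and C5 is a methylene end with the formal negative charge. So C2 and C5 are the two ends of this partner, with N9 between them. On the right stands `CC(C)(F)[CH:1]=[O:8]`. C1 is an aldehyde carbon with one hydrogen and a double bond to O8, and the carbon next to C1 bears a fluorine and two methyl groups.

Now the product, `CC(C)(F)[C@H:1]1[CH:2]=[N:9][CH2:5][O:8]1`. It holds a five-membered ring. Walk round it from C1: C1 is bonded to C2, C2 is double-bonded to N9, N9 is bonded to C5, C5 to O8, and O8 back to C1. The carbon with the fluorine stays outside the ring, on C1, and the two formal charges are gone. As drawn, from left to right, this step is a 1,3-dipolar cycloaddition of a nitrile ylide to a carbonyl group.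

Read the bonds off the drawings. Two bonds form, C2-C1 and C5-O8. C1-O8, drawn double in the aldehyde, drops to a single bond.

You need two conventions for the walk along the path. The bond orders are of Wiberg's kind, in the IAO basis. Unless the sentence names something else, read every energy as electronic energy at B3LYP-D3(BJ)/def2-SVP in the gas phase and every barrier as measured from the complex of the two partners.

Now keep your eyes on the two pairs of atoms that meet, C2 with C1 and C5 with O8: the point at 2% of the stretch of the path in which the bonds change has an electronic energy at B3LYP-D3(BJ)/def2-SVP in the gas phase of 0.5 kcal/mol above the complex of the two partners, with 2.48 Å for C2-C1 (bond order 0.14), 2.85 Å for C5-O8 (0.05).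

How high is the climb? The calculation finds a barrier that comes to 2.0 kcal/mol above the complex of the two partners, in electronic energy at B3LYP-D3(BJ)/def2-SVP in the gas phase. Beside it stands a barrier that comes to 2.9 kcal/mol above the complex of the two partners, in electronic energy at ωB97M-V/def2-TZVP//B3LYP-D3(BJ)/def2-SVP in the gas phase.

Where does the transition state lie? 30% of the stretch of the path in which the bonds change lies before the transition state. And how far have the bond changes come there? Judged by how far the bond changes have come at the transition state, 23% on average (under 40% early, over 60% late), the transition state is early; the per cent of the stretch says where it lies on the way, which is another measure.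

Which of the two new bonds has come further at the transition state? At the transition state, C5-O8 is less advanced than C2-C1. And do C2-C1 and C5-O8 change together or one after the other? Along the path C2-C1 changes before C5-O8. Where along the stretch does each of them reach the middle of its change? C2-C1 has made half of its change by 40% of the stretch of the path in which the bonds change; C5-O8 has made half of its change by 65% of that stretch.

Turn now to the shape of the path as a whole: the path runs in one stage.

Read C2-C1 and C5-O8 again: the point at 100% of the stretch of the path in which the bonds change has an electronic energy at B3LYP-D3(BJ)/def2-SVP in the gas phase of 44.6 kcal/mol below the complex of the two partners, with 1.52 Å for C2-C1 (bond order 0.98), 1.59 Å for C5-O8 (0.85).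

At 100% of that stretch the path is not yet at its end: the energy there lies 7.3 kcal/mol above the minimum at the product end of the path. The calculation gives a reaction energy that comes to -51.9 kcal/mol between the minima at the two ends of the path, in electronic energy at B3LYP-D3(BJ)/def2-SVP in the gas phase.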